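Bonds to make and break in `C(c1c(c2ccccc2[nH]1)C[N:1]1CCN(c2ccccc2)CC1)#N.C=C[CH2:2][Br:8]>>N1(CC[N+:1](CC1)(Cc1c([nH]c2ccccc21)C#N)[CH2:2]C=C)c1ccccc1.[Br-:8]`: N1-C2 forms, C2-Br8 breaks. In kind, the step is an SN2 attack on an alkyl halide by a tertiary amine. In the substrate, N1 carries three carbons: two in its ring and one methylene that links it to the fused ring system with the cyano group. In the product, N1 carries four carbons and a formal positive charge, and C2 ties the allyl group to it. Br8 is bonded to C2 in the allyl bromide and stands alone as bromide among the products. Two neutral molecules on the left, a cation and an anion on the right. The cyano group, the phenyl group and the carbon-carbon double bond of the allyl group appear on both sides.

How high is the barrier of this step? Which kind of energy does a given number belong to, and from which zero is it counted? How far apart do the numbers for this one saddle point lie?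

Convention for these notes: gas-phase electronic energy is meant, measured from the isolated molecules, where nothing else is named. The origin of both energies and geometries is OrbMol v2, which is a neural network potential. Quoted on that basis, this step has a barrier that comes to 21.8 kcal/mol above the separate molecules, in electronic energy. One starting conformer lies behind the barrier.

Now the kind of energy. The treatment of low modes after Grimme places each vibration's entropy between that of a harmonic oscillator and that of a free rotor, the softer the vibration, the closer to the rotor, while zero-point energy and enthalpy stay harmonic. In free energy (Grimme's treatment of low modes, at 298 K and 1 atm), the barrier from the separate molecules stands 15.1 kcal/mol above its value in electronic energy. The figure to note down is a barrier that comes to 36.9 kcal/mol above the separate molecules, in free energy.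

Now the zero of the count, since two partners offer a second one. That second zero gives a barrier that comes to 27.1 kcal/mol above the partners' complex, in electronic energy. Counting from the complex of both partners instead of the separate molecules puts 5.3 kcal/mol on the electronic barrier. The matching figure for the second zero in free energy is a barrier that comes to 29.4 kcal/mol above the partners' complex, in free energy. The potential approximates ωB97M-V in def2-TZVPD.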